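Student: In `N[CH:1]1[C:8](=O)[CH2:4][CH2:9]1>>N[CH:1]=[CH2:9].O=[C:8]=[CH2:4]`, which bonds change, and how far does the barrier of this step depend on the kind of calculation?

Tutor: C1-C8 and C4-C9 have to break, and C1-C9 and C4-C8 each have to rise to a double bond. Two carbon-carbon bonds break and two carbon-carbon single bonds become double bonds: this pattern the step shares with the other members of its class, steps that start from one molecule, all from two public data sets, all recomputed alike. Of a structure only the changing bonds, and which of them have an atom in common, decide on membership; 10 non-hydrogen atoms is the largest member's size.

Now look at the atoms themselves. The reactant, `N[CH:1]1[C:8](=O)[CH2:4][CH2:9]1`, is a cyclobutanone, and its ring of four carbons runs C1, C8, C4, C9 and back to C1. C8 is the ketone carbon and bears the oxygen. C1, joined to C8 and C9, bears the amino group and one hydrogen. C4 and C9 are both methylene carbons, and C4 links C8 to C9. The two bonds that break lie opposite each other in the ring, and one molecule gives two molecules of two carbons each. At the saddle point the reacting atoms form a ring of four atoms. The new double bond C1-C9 makes aminoethene, `N[CH:1]=[CH2:9]`, with the amino group on C1 and a terminal methylene at C9. The new double bond C4-C8 makes ketene, `O=[C:8]=[CH2:4]`, in which C8 bears the oxygen and C4 two hydrogens.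

Counted from the minimum at the reactant end of the path: electronic energies, gas phase, geometries from B3LYP-D3(BJ)/def2-SVP throughout. The barrier of this step: 52.6 kcal/mol at M06-2X/def2-TZVP; 54.7 kcal/mol at ωB97M-V/def2-TZVP; the move, +2.1 kcal/mol. Among the 67 steps of its class computed alike the median move is +2.1 kcal/mol; between -0.6 kcal/mol and +3.0 kcal/mol lie eight of ten: this step lies inside that span. The class moves by +2.1 kcal/mol in the median, by less than its allowance; on a single step the median may help or not; for a next step computed alike expect the barrier at ωB97M-V/def2-TZVP within 2.7 kcal/mol of its barrier at M06-2X/def2-TZVP plus the class's median: eight of ten or more of the counted steps lay inside. With nothing added this step's barriers at M06-2X/def2-TZVP and at ωB97M-V/def2-TZVP lie 2.1 kcal/mol apart; once the median is added the distance is 0.0 kcal/mol (the sum: 54.7 kcal/mol): within the allowance. This step is itself among the 67 steps counted.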